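`CO[B:5](OC)[C@H:7]1[CH:6]=[CH:8][CH:2]=[C:3]1c1ccncc1>>CO[B:5](OC)[C@@H:6]1[CH:7]=[C:3](c2ccncc2)[CH:2]=[CH:8]1`

`CO[B:5](OC)[C@H:7]1[CH:6]=[CH:8][CH:2]=[C:3]1F>>CO[B:5](OC)[C@@H:6]1[CH:7]=[C:3](F)[CH:2]=[CH:8]1`

The two reactions shown share their class: either one, taken from left to right as drawn, is a [1,5]-sigmatropic shift of a boryl group around a cyclopentadiene ring.

The single change between the two structures is the group on C3: the 4-pyridyl member carries a 4-pyridyl group there, and the fluoro member carries a fluorine atom. On the left-hand side of each reaction stands one molecule, a five-membered carbon ring in which C7 carries B5, a boron atom with two methoxy groups. The right-hand side is again one molecule, an isomer of the left-hand one, in which B5 is bonded to C6. For both members, the bond B5-C6 is new on the right-hand side and the bond B5-C7 is gone. C6-C8 and C2-C3 are drawn as double bonds on the left-hand side and as single bonds on the right-hand side. C7-C3 and C8-C2 are drawn as single bonds on the left-hand side and as double bonds on the right-hand side. The changed group sits on C3 on both sides, and C3 is itself an atom of two of these redrawn bonds, C7-C3 and C2-C3. On the left-hand side, C3 is bonded directly to C7, the ring atom that carries B5. On the right-hand side, C7 stands between C3 and C6, so the group is one ring atom removed from the carbon that carries B5.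

Neither the level nor the medium changes: each number is a reaction energy at B3LYP-D3(BJ)/def2-SVP in the gas phase; which member has the lower, that is the more negative, reaction energy is said only for differences above 1.0 kcal/mol; the structures of reactants and products were optimised once, at B3LYP-D3(BJ)/def2-SVP, and their harmonic frequencies come from that level too; a reaction energy is, for both members, the difference between the reactant and the product, each at its lowest located minimum, left-hand side subtracted from right-hand side; in the free energies the temperature is 298.15 K and each molecule is an ideal gas at 1 atm.

For the reaction energy in electronic energy the calculation returns 3.6 kcal/mol for the 4-pyridyl member and -1.3 kcal/mol for the fluoro member; the two differ by 4.9 kcal/mol, with the fluoro member the lower.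

The reaction energies in free energy are 2.5 kcal/mol (the 4-pyridyl member) and -1.3 kcal/mol (the fluoro member): the fluoro member is lower in reaction energy by 3.8 kcal/mol.

Subtracting the 4-pyridyl member's reaction energy from the fluoro member's gives the energy of a formal exchange: the fluoro member's reaction forwards, the 4-pyridyl member's backwards.

The 4-pyridyl member's reaction energy shifts by -1.1 kcal/mol between electronic energy and free energy; the fluoro member's shifts by 0.0 kcal/mol; that takes the difference from -4.9 kcal/mol to -3.8 kcal/mol: a change of 1.1 kcal/mol.

From 50 reactions of this class 65 pairs were formed and counted: the median sizes are 0.3 kcal/mol for the shift of a reaction energy and 0.3 kcal/mol for the change of a difference; in eight pairs out of ten the change stays at 0.7 kcal/mol or less; ranking is possible in electronic energy for 47 pairs: in free energy the ranking comes out the same in 42, opposite in none, too close to call in 5; this pair was itself counted.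

On a further pair from this class, no correction is applied: the difference in electronic energy is taken over in free energy, and eight times out of ten that misses by 0.7 kcal/mol or less; the lower member stays the lower in 42 of 47 pairs that can be ranked; in this class one reaction energy alone shifts no more than a difference changes: 0.3 kcal/mol against 0.3 kcal/mol in the median; whether the harmonic treatment is right in itself, these counts do not say.

In this pair the difference changes by 1.1 kcal/mol, outside the rule's 0.7 kcal/mol; in electronic energy as in free energy, the lower reaction energy belongs to the fluoro member.

How often such an estimate holds was counted on some computed cases of the class; for further cases it may hold less often.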